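Let us take this slowly and begin with the groups on the reacting atoms, as the reaction stands drawn on the board: `C[N-:1][N+:5]#[C:2]c1ccccc1F.c1csc([CH:9]=[O:3])c1>>C[N:1]1[N:5]=[C:2](c2ccccc2F)[O:3][C@H:9]1c1cccs1`. In the left molecule, N1 carries a methyl group and C2 carries a fluorophenyl ring, with N5 between them, so N1, N5 and C2 make a chain of three atoms. N1 bears a formal negative charge, N5 bears a formal positive charge, and N5 is joined to C2 by a triple bond. In the right molecule, C9 carries a thiophene ring and a hydrogen, and it is joined to O3 by a double bond.

The step drawn here, read from left to right, is a 1,3-dipolar cycloaddition of a nitrile imine to a carbonyl group.

Now we read across the arrow. Two bonds form, C2-O3 and N1-C9. The chain of three atoms and the pair O3 and C9 close into a ring of five atoms, in which O3 sits between C2 and C9. O3-C9 drops to a single bond, and C2-N5 drops to a double bond. N1-N5 is drawn single on both sides of the arrow. The formal charges are gone on the right side. The methyl group stays on N1 and the fluorophenyl ring stays on C2. C9 now carries four different groups: O3, N1, the hydrogen and the thiophene ring.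

We fix our terms for the walk along the path. The setting, unless another is named: electronic energy, B3LYP-D3(BJ)/def2-SVP, the gas phase, with a barrier measured from the complex of the two partners. By bond order is meant the Wiberg bond order in the IAO basis. The path runs in one stage.

How far apart do C2 and O3, and N1 and C9, stand near the start? 2% into the stretch of the path in which the bonds change, the electronic energy at B3LYP-D3(BJ)/def2-SVP in the gas phase stands at 4.4 kcal/mol above the complex of the two partners; C2-O3 is 2.62 Å long (bond order 0.04), N1-C9 is 2.56 Å long (0.09).

Where does the transition state lie? The transition state comes at 49% of the stretch of the path in which the bonds change. And how far have the bond changes come there? Judged by how far the bond changes have come at the transition state, 28% on average (under 40% early, over 60% late), the transition state is early; the per cent of the stretch says where it lies on the way, which is another measure.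

How high does the transition state stand? The calculation gives a 10.2 kcal/mol barrier above the complex of the two partners, in electronic energy at B3LYP-D3(BJ)/def2-SVP in the gas phase. Beside it we set a 10.5 kcal/mol barrier above the complex of the two partners, in electronic energy at ωB97M-V/def2-TZVP//B3LYP-D3(BJ)/def2-SVP in the gas phase.

What do C2-O3 and N1-C9 look like at this transition state? 49% into the stretch of the path in which the bonds change, the electronic energy at B3LYP-D3(BJ)/def2-SVP in the gas phase stands at 10.2 kcal/mol above the complex of the two partners; C2-O3 is 2.10 Å long (bond order 0.25), N1-C9 is 2.13 Å long (0.33). From the point at 49% of that stretch the energy has 49.0 kcal/mol yet to fall to the minimum at the product end of the path. The calculation finds a reaction energy of -38.8 kcal/mol between the minima at the two ends of the path, in electronic energy at B3LYP-D3(BJ)/def2-SVP in the gas phase. With the geometries unchanged, a better level, ωB97M-V/def2-TZVP, gives this step a reaction energy of -49.2 kcal/mol.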